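The bonds to be made and broken carry their labels in `c1cc([Se:7]c2ccncc2)ccn1.C[C:8](=[O:9])[O:1][OH:2]>>c1cc([Se:7](c2ccncc2)=[O:2])ccn1.C[C:8]([OH:9])=[O:1]`. Se7-O2 forms and H2-O9 forms, while O2-H2 breaks and O2-O1 breaks. Se7 is bonded to two six-membered rings, each with one ring nitrogen, and has no oxygen on the left of the arrow. O2 stands between O1 and H2. O1 is bonded to C8, which also carries O9 and a methyl group. On the right, O2 is bonded to Se7 and the former H2 is bonded to O9. In the drawing, O1-C8 rises to a double bond and C8-O9 drops to a single bond.

As drawn, from left to right, this step is an oxidation of a selenide to the selenoxide by a peracid.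

The drawing leaves several questions open. At which level was the path located? The saddle point and the minima on both sides were optimised at B3LYP-D3(BJ)/def2-SVP, and every other level named here is a single point on those geometries.

How high is the barrier where the geometries were found? For the energies of this text, the level is B3LYP-D3(BJ)/def2-SVP in the gas phase and the energies are given in electronic energy, unless something else is named; a barrier is counted from the separated molecules. The step has a barrier of 4.9 kcal/mol in electronic energy above the separated molecules at B3LYP-D3(BJ)/def2-SVP in the gas phase.

What do the single points give for that same saddle point? The first of them yields a barrier of 4.4 kcal/mol in electronic energy above the separated molecules at B3LYP-D3(BJ)/6-31G(d)//B3LYP-D3(BJ)/def2-SVP in the gas phase. The second yields a barrier of 6.6 kcal/mol in electronic energy above the separated molecules at B3LYP-D3(BJ)/def2-TZVP//B3LYP-D3(BJ)/def2-SVP in the gas phase. A further pair of levels carries a different name in front of the basis set. One of this pair yields a barrier of 19.4 kcal/mol in electronic energy above the separated molecules at M06-2X/6-31G(d)//B3LYP-D3(BJ)/def2-SVP in the gas phase, and the other yields a barrier of 21.0 kcal/mol in electronic energy above the separated molecules at M06-2X/def2-TZVP//B3LYP-D3(BJ)/def2-SVP in the gas phase.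

Now the two ends of the step, the selenoxide and acetic acid against the starting pair. The geometries' own level yields a reaction energy in electronic energy between the separate, relaxed molecules of the two sides at B3LYP-D3(BJ)/def2-SVP in the gas phase that comes to -22.9 kcal/mol. The first single point yields a reaction energy in electronic energy between the separate, relaxed molecules of the two sides at B3LYP-D3(BJ)/6-31G(d)//B3LYP-D3(BJ)/def2-SVP in the gas phase that comes to -21.3 kcal/mol. The second yields a reaction energy in electronic energy between the separate, relaxed molecules of the two sides at B3LYP-D3(BJ)/def2-TZVP//B3LYP-D3(BJ)/def2-SVP in the gas phase that comes to -28.6 kcal/mol. The next one yields a reaction energy in electronic energy between the separate, relaxed molecules of the two sides at M06-2X/6-31G(d)//B3LYP-D3(BJ)/def2-SVP in the gas phase that comes to -19.2 kcal/mol. The final one yields a reaction energy in electronic energy between the separate, relaxed molecules of the two sides at M06-2X/def2-TZVP//B3LYP-D3(BJ)/def2-SVP in the gas phase that comes to -27.3 kcal/mol.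

How far does each single point stand from the barrier at the geometries' own level? Take them in the same sequence. For the first, in electronic energy in the gas phase, the change from B3LYP-D3(BJ)/def2-SVP to B3LYP-D3(BJ)/6-31G(d)//B3LYP-D3(BJ)/def2-SVP moves the barrier, counted from the separated molecules, by 0.5 kcal/mol, which counts as about the same. For the second, in electronic energy in the gas phase, the change from B3LYP-D3(BJ)/def2-SVP to B3LYP-D3(BJ)/def2-TZVP//B3LYP-D3(BJ)/def2-SVP raises the barrier, counted from the separated molecules, by 1.7 kcal/mol. For the third, in electronic energy in the gas phase, the change from B3LYP-D3(BJ)/def2-SVP to M06-2X/6-31G(d)//B3LYP-D3(BJ)/def2-SVP raises the barrier, counted from the separated molecules, by 14.5 kcal/mol. For the fourth, in electronic energy in the gas phase, the change from B3LYP-D3(BJ)/def2-SVP to M06-2X/def2-TZVP//B3LYP-D3(BJ)/def2-SVP raises the barrier, counted from the separated molecules, by 16.1 kcal/mol. Outside that comparison, ωB97M-V/def2-TZVP, which benchmarks usually find more accurate, gives this step a barrier of 17.5 kcal/mol on the same geometries. ωB97M-V/def2-TZVP also gives this step a reaction energy of -27.1 kcal/mol, though there it is not clearly the better level.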